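Which bonds have to be made in `Fc1cc(F)cc([C:9]([CH:6]=[C:3]=[O:10])=[O:7])c1.CO[C:5]#[CH:4]>>CO[c:5]1[o:7][c:9](-c2cc(F)cc(F)c2)[cH:6][c:3](=[O:10])[cH:4]1`? You need two new ones, O7-C5 and C3-C4.

The step drawn here, read from left to right, is a [4+2] cycloaddition of an alpha-oxoketene with an alkyne to a 4H-pyran-4-one.

Look at the left-hand molecule, your alpha-oxoketene. A difluorophenyl group, with its fluorines on both meta positions, stands on C9. C9 carries the carbonyl oxygen O7 and is joined to C6, which bears one hydrogen. C6 is double-bonded to C3, and C3 is double-bonded to O10. Now the alkyne: C5 carries a methoxy group through its oxygen, and C4, at the other end of the triple bond, carries a hydrogen. Which atoms meet? O7 binds C5, the carbon with the methoxy group, and C3, the carbon that holds O10, binds C4, the carbon with the hydrogen. What has to be broken? No bond is lost entirely; what you give up are multiple bonds. O7-C9 drops to a single bond, C6-C3 drops to a single bond, and C9-C6 rises to a double bond. C5-C4, a triple bond in the alkyne, is a double bond in the product. How large is the ring of the product as drawn? Count O7, C9, C6, C3, C4 and C5: six atoms, with O10 as the carbonyl oxygen on C3.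

Barriers are heights above the separated molecules; nothing was optimised in a solvent model: the gas-phase geometries are kept, and the energy in such a model is computed on them as they are; all barriers rest on electronic energies from B3LYP-D3(BJ)/def2-SVP. This step has a barrier of 2.5 kcal/mol in the gas phase and one of 5.8 kcal/mol in a conductor-like polarizable continuum model of acetonitrile: the change of medium shifts the barrier by +3.3 kcal/mol. Taking the 277 counted steps of the class together, eight of ten shifts lie from +1.4 kcal/mol to +3.3 kcal/mol, around a median of +2.6 kcal/mol; this step belongs to those counted and lies at the upper edge of that span. Should a further step of the class come up, the barrier in the gas phase plus 2.6 kcal/mol serves as the estimate of the one in the conductor-like model of acetonitrile, the margin being 1.2 kcal/mol (so far does the span reach from its median); such a margin leaves the continuum model's own error aside. Carried out on this step, the rule gives 2.5 kcal/mol plus 2.6 kcal/mol, that is 5.1 kcal/mol; computed in the conductor-like model of acetonitrile, the barrier is 5.8 kcal/mol, a distance of 0.7 kcal/mol, inside the margin; had nothing been added, 3.3 kcal/mol would lie between the two.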